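Bonds to make and break, atom labels straight from the drawing: `Fc1cc(F)cc([N:2]=[C:3]=[N:9]c2cc(F)cc(F)c2)c1.[O:1]=[CH:5][OH:7]>>Fc1cc(F)cc([NH:2]/[C:3](=[N:9]/c2cc(F)cc(F)c2)[O:1][CH:5]=[O:7])c1`. The step drawn here, read from left to right, is an addition of a carboxylic acid to a carbodiimide over a ring of six, giving the O-acylisourea.

New on the product side: N2-H7 and C3-O1. Gone from it: O7-H7. Two bonds form and one breaks.

Left side, two molecules. The carbodiimide is a chain N2, C3, N9, with C3 double-bonded to both nitrogens. N2 and N9 each carry one aryl group, and the two groups are the same: a phenyl ring with fluorine at both meta positions. C3 carries neither hydrogen nor carbon. Its partner is formic acid. There C5 bears one hydrogen of its own, a double bond to O1 and a single bond to O7, and O7 holds H7.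

Right side, one molecule. H7 passes from O7 to N2, and N2 now has three neighbours: the former H7, its aryl ring and C3. N2-C3 drops to a single bond. C3 is now bonded to N2, N9 and O1, with no hydrogen on it. O1-C5 drops to a single bond, which leaves O1 as the bridge between C3 and C5. C5-O7 rises to a double bond, and O7 is now the carbonyl oxygen of a formyl group.

Note to self: the oxygen that ends up on C3 is O1, the one drawn double-bonded to C5 in the acid, and O7, the one carrying H7 on the left, is the other oxygen.

Reaction energies are differences between the separate, relaxed molecules of the two sides; the energies are electronic, in the gas phase; the geometries come from B3LYP-D3(BJ)/def2-SVP and stay the same at both levels. This step's reaction energy is -19.8 kcal/mol at B3LYP-D3(BJ)/def2-SVP and -12.7 kcal/mol at B3LYP-D3(BJ)/def2-TZVP: the reaction energy shifts by +7.1 kcal/mol. In this class, with 71 steps counted, the median shift is +6.5 kcal/mol, with eight of ten between +6.1 kcal/mol and +7.3 kcal/mol; this step is among those counted and lies inside that span. As to a further step of the class, the reaction energy at B3LYP-D3(BJ)/def2-TZVP is estimated as the one at B3LYP-D3(BJ)/def2-SVP plus 6.5 kcal/mol, with a margin of 0.8 kcal/mol, as far as that span reaches from the median; what the margin covers is the shift's spread among the counted steps, not the error of either level. Applied to this step, the rule turns -19.8 kcal/mol into -13.3 kcal/mol (plus 6.5 kcal/mol), where B3LYP-D3(BJ)/def2-TZVP gives -12.7 kcal/mol, a gap of 0.6 kcal/mol, inside the margin; if the 6.5 kcal/mol is left out, the gap comes to 7.1 kcal/mol.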